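The bonds to be made and broken are named by the labels in `CO/[CH:1]=[CH:7]/[CH:3]=[CH:6]/CCC/[CH:9]=[CH:2]/C(F)(F)F>>CO[C@@H:1]1[CH:7]=[CH:3][C@@H:6]2CCC[C@H:9]2[C@@H:2]1C(F)(F)F`. As drawn, from left to right, this step is an intramolecular Diels-Alder reaction. Two bonds have to be made, C1-C2 and C6-C9, both between carbon atoms, and the drawn structures show none broken outright. Four further bonds change their order: C1-C7 drops to a single bond, C3-C6 drops to a single bond, C2-C9 drops to a single bond, and C7-C3 rises to a double bond.

The reactant is one open chain holding three carbon-carbon double bonds, each drawn with its two chain substituents on opposite sides. The diene runs through C1, C7, C3 and C6. A methoxy group stands on C1 at one terminus of the diene. The other terminus, C6, carries the tether of three methylene groups that leads to C9. C9 and C2 are the two carbons of the remaining double bond, and C2 bears the trifluoromethyl group. Each of these six carbons carries one hydrogen, and C7 and C3 carry no substituent beyond that hydrogen.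

The product has two new rings that share the C6-C9 bond: a six-membered carbocycle made up of C1, C7, C3, C6, C9 and C2, with its one double bond at C7-C3, and a five-membered carbocycle made up of C6, C9 and the three methylene groups. C1 and C2 are now ring carbons that bear the methoxy group and the trifluoromethyl group, and C1, C2, C6 and C9 are each drawn as defined stereocentres.

On geometries from B3LYP-D3(BJ)/def2-SVP throughout: electronic energies in the gas phase, with barriers from the reactant at its lowest located minimum. +5.1 kcal/mol: by so much this step's barrier moves from B3LYP-D3(BJ)/def2-SVP, 21.6 kcal/mol, to B3LYP-D3(BJ)/def2-TZVP, 26.7 kcal/mol. The class's own record, 329 steps computed alike: a median move of +2.9 kcal/mol, eight of ten from +1.6 kcal/mol to +4.2 kcal/mol: this step lies over the upper end of that span. A next step of this class computed alike: its barrier at B3LYP-D3(BJ)/def2-SVP plus the class's median, give or take 1.3 kcal/mol, is what to expect at B3LYP-D3(BJ)/def2-TZVP: it held in eight of ten or more of these steps. On this step itself 21.6 kcal/mol with the median added gives 24.5 kcal/mol, 2.2 kcal/mol from the 26.7 kcal/mol at B3LYP-D3(BJ)/def2-TZVP: outside that allowance.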